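`Cl/[CH:7]=[CH:6]/[CH:2]=[CH2:4].N#C[C:9]#[C:1]C#N`

Student: When someone quotes the barrier of this cycloaddition, which number do they mean?

Tutor: Begin with the bonds. Two new bonds have to be made, C4-C9 and C7-C1, and they tie the ends of `[CH2:4]=[CH:2]/[CH:6]=[CH:7]/Cl` to the two central carbons of `N#C[C:9]#[C:1]C#N`. In the drawn structures C4-C2 drops to a single bond, C6-C7 drops to a single bond, and C2-C6 rises to a double bond. The triple bond C9-C1 is drawn as a double bond in the product `N#C[C:9]1=[C:1](C#N)[C@H:7](Cl)[CH:6]=[CH:2][CH2:4]1`. At the saddle point the reacting atoms form a ring of six atoms. C7 carries the chlorine, and C9 and C1 each carry a cyano group.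

One saddle point, then, but how high is it, and what happens to that height when the kind of energy, the level or the medium is changed? A convention comes before any value: unless something else is named, an energy here is an electronic energy at ωB97M-V/def2-TZVP on geometries from B3LYP-D3(BJ)/def2-SVP in the gas phase, and a barrier is counted from the separated molecules. Under that convention the computed answer is a 17.1 kcal/mol barrier in electronic energy above the separated molecules at ωB97M-V/def2-TZVP//B3LYP-D3(BJ)/def2-SVP in the gas phase.

Now walk through the kinds of energy. With vibrations in their ground state included, the same saddle point has an 18.2 kcal/mol barrier in electronic energy with zero-point energy above the separated molecules at ωB97M-V/def2-TZVP//B3LYP-D3(BJ)/def2-SVP in the gas phase. Thermal terms turn this into a 17.4 kcal/mol barrier in enthalpy above the separated molecules at ωB97M-V/def2-TZVP//B3LYP-D3(BJ)/def2-SVP in the gas phase. The next kind is a 29.3 kcal/mol barrier in free energy (harmonic, 1 atm) above the separated molecules at ωB97M-V/def2-TZVP//B3LYP-D3(BJ)/def2-SVP in the gas phase. How are the low modes treated? Handled the other way, they lead to a 29.8 kcal/mol barrier in free energy (low modes after Grimme, 1 atm) above the separated molecules at ωB97M-V/def2-TZVP//B3LYP-D3(BJ)/def2-SVP in the gas phase. The standard state of a free energy for dissolved species is a fixed reference concentration of one mole per litre for every species, in place of a reference pressure of one atmosphere. With that reference the calculation arrives at a 27.9 kcal/mol barrier in free energy (low modes after Grimme, 1 M) above the separated molecules at ωB97M-V/def2-TZVP//B3LYP-D3(BJ)/def2-SVP in the gas phase.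

What do other levels say on the same geometries? Side by side, with the saddle point and the minima on both sides kept as optimised at B3LYP-D3(BJ)/def2-SVP, the barrier in electronic energy above the separated molecules in the gas phase comes to 11.5 kcal/mol at B3LYP-D3(BJ)/def2-SVP, 16.7 kcal/mol at M06-2X/def2-TZVP, 9.8 kcal/mol at PBE0-D3(BJ)/def2-SVP, 11.4 kcal/mol at PBE0-D3(BJ)/def2-TZVP and 17.1 kcal/mol at ωB97M-V/def2-TZVP. Measured against the level of the geometry, set against B3LYP-D3(BJ)/def2-SVP, M06-2X/def2-TZVP//B3LYP-D3(BJ)/def2-SVP raises the barrier, counted from the separated molecules, by 5.2 kcal/mol, both in electronic energy in the gas phase. In turn, set against B3LYP-D3(BJ)/def2-SVP, PBE0-D3(BJ)/def2-SVP//B3LYP-D3(BJ)/def2-SVP lowers the barrier, counted from the separated molecules, by 1.7 kcal/mol, both in electronic energy in the gas phase. With the other basis, set against B3LYP-D3(BJ)/def2-SVP, PBE0-D3(BJ)/def2-TZVP//B3LYP-D3(BJ)/def2-SVP moves the barrier, counted from the separated molecules, by 0.1 kcal/mol, which counts as about the same, both in electronic energy in the gas phase.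

The medium remains. For acetonitrile, going from the gas phase to a conductor-like polarizable continuum model of acetonitrile at B3LYP-D3(BJ)/def2-SVP, in electronic energy, lowers the barrier, counted from the separated molecules, by 3.1 kcal/mol, and going from the gas phase to the SMD (solvation model based on density) continuum model of acetonitrile at B3LYP-D3(BJ)/def2-SVP, in electronic energy, lowers the barrier, counted from the separated molecules, by 3.3 kcal/mol. For toluene, going from the gas phase to a conductor-like polarizable continuum model of toluene at B3LYP-D3(BJ)/def2-SVP, in electronic energy, lowers the barrier, counted from the separated molecules, by 1.6 kcal/mol, and going from the gas phase to the SMD (solvation model based on density) continuum model of toluene at B3LYP-D3(BJ)/def2-SVP, in electronic energy, moves the barrier, counted from the separated molecules, by 0.9 kcal/mol, which counts as about the same.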